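Notes to self on the ethyl transfer to formaldehyde. The reaction is `[O:6]=[CH2:9].C[CH2:7][C:1](N)(O)[OH:4]>>N[C:1](O)=[O:4].C[CH2:7][CH2:9][OH:6]`. Start with what sits where. C1 in `C[CH2:7][C:1](N)(O)[OH:4]` is a tetrahedral carbon carrying four things: an amino group, a spectator hydroxyl group, the hydroxyl group made of O4 and H4, and the ethyl group attached through C7. The partner `[CH2:9]=[O:6]` is only C9 and O6 with a double bond between them. To get to `N[C:1](=[O:4])O` and `C[CH2:7][CH2:9][OH:6]`, two bonds form and two bonds break. C9-C7 forms and O6-H4 forms. C7-C1 breaks and H4-O4 breaks. As drawn, C1-O4 rises to a double bond and C9-O6 drops to a single bond. The reacting atoms O4, H4, O6, C9, C7 and C1 form a ring of six atoms at the transition state.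

What would one say from the structures alone? The forecaster reasoned that cutting a carbon-carbon bond while C7 takes on alkyl-anion character should be costly. It reasoned that the amino group and the other hydroxyl group on C1 would help the departure, but that an ethyl group would be a poor leaving fragment. The barrier was therefore expected to be high. On sequence, the forecaster thought that moving H4 toward O6 would be cheaper than stretching the carbon-carbon bond, so the proton was expected to go ahead of the new carbon-carbon bond. The forecaster concluded that the path would run in two stages, a proton shift and then the carbon transfer. The forecaster judged that the heavy-atom reorganisation would put the transition state near the middle of the path.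

Now the calculation. Conventions, once: unless something else is named, an energy here is an electronic energy at B3LYP-D3(BJ)/def2-SVP in the gas phase, and a barrier is counted from the complex of the two partners; bond orders are Wiberg bond orders in the IAO basis.

The place to look at on the way up is the top, with an eye on the two carbon-carbon distances around C7 against the two oxygen-hydrogen distances around H4: at 45% of the stretch of the path in which the bonds change the electronic energy at B3LYP-D3(BJ)/def2-SVP in the gas phase is 52.4 kcal/mol above the complex of the two partners, with C9-C7 at 2.37 Å (bond order 0.31), O6-H4 at 1.67 Å (0.13), C7-C1 at 2.23 Å (0.38), H4-O4 at 1.00 Å (0.73). For the height, the path's own top corresponds to a barrier in electronic energy above the complex of the two partners at B3LYP-D3(BJ)/def2-SVP in the gas phase that comes to 52.4 kcal/mol. Single points on the same geometries yield a barrier in electronic energy above the complex of the two partners at ωB97M-V/def2-TZVP//B3LYP-D3(BJ)/def2-SVP in the gas phase that comes to 61.4 kcal/mol. On the height, the blind forecast of 40.0 kcal/mol for the barrier in electronic energy above the complex of the two partners at B3LYP-D3(BJ)/def2-SVP in the gas phase lies 12.4 kcal/mol under the calculated value.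

Where along the stretch does the top lie? The blind forecast that the transition state would be central does not hold: judged by how far the bond changes have come, the transition state is early.

Next question: which of the ring bonds moves when? For the old carbon-carbon bond against the old oxygen-hydrogen bond, along the path C7-C1 changes before H4-O4. The same comparison with the new oxygen-hydrogen bond: along the path O6-H4 lags behind C7-C1. Regarding the proton against the new carbon-carbon bond, the blind forecast that H4-O4 would change before C9-C7 along the path has the numbers leaning against it: at the transition state they put C9-C7 ahead, though not by enough on every measure for a firm call. Concerning the number of stages: the forecast that the path would run in two stages does not hold: the path runs in one stage.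

Last, the product end, where the thing to check is where H4 now sits between O4 and O6 and how close C7 has come to C9: at 99% of the stretch of the path in which the bonds change the electronic energy at B3LYP-D3(BJ)/def2-SVP in the gas phase is 10.6 kcal/mol below the complex of the two partners, with C9-C7 at 1.70 Å (bond order 0.97), O6-H4 at 0.99 Å (0.72), C7-C1 at 2.71 Å (0.01), H4-O4 at 1.60 Å (0.14).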